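The exam question asks how high the barrier of the step `O=[N+]([O-])c1ccc(-c2cn[c:8]([N:2]=[N+:9]=[N-:6])[n:5]c2)cc1>>O=[N+]([O-])c1ccc(-c2cn[c:8]3[n:2][n:9][n:6][n:5]3c2)cc1` is and where on the path its transition state lies.

Start with the left side as drawn. A six-membered ring with two nitrogen atoms carries an azide group on the carbon between those two nitrogens. That carbon is C8, and N5 is one of its ring neighbours; the second ring nitrogen bears no label. The azide chain runs from C8 through N2 and N9 to N6, with the formal positive charge on N9 and the formal negative charge on N6. The ring carbon across from C8 bears a nitrophenyl group, its nitro group para to the bond between the rings, and this group stands on the same carbon on both sides of the drawing.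

The right side holds a five-membered ring of one carbon and four nitrogens, fused to the six-membered ring. Its atoms are C8, N2, N9, N6 and N5. Both sides contain the same atoms, so the change happens within one molecule. The drawing marks one new bond, N5-N6, and this bond closes the chain back onto the ring. On the left, N5 and N6 are linked only through C8, N2 and N9; on the right they are bonded directly. N5 has two neighbours on the left and three on the right.

The step drawn here, read from left to right, is an azide-tetrazole ring closure.

For the energies, barriers are counted from the minimum at the reactant end of the path; unless something else is named they are given in electronic energy, in the gas phase, at B3LYP-D3(BJ)/def2-SVP. For the bonds, the bond orders are of Wiberg's kind, in the IAO basis.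

The bond to watch along the path is N5-N6. 2% into the stretch of the path in which the bonds change, the electronic energy at B3LYP-D3(BJ)/def2-SVP in the gas phase stands at 17.7 kcal/mol above the minimum at the reactant end of the path; N5-N6 is 2.38 Å long (bond order 0.09).

How high is the barrier? The calculation gives a barrier in electronic energy above the minimum at the reactant end of the path at B3LYP-D3(BJ)/def2-SVP in the gas phase that comes to 25.3 kcal/mol. Beside it stands a barrier in electronic energy above the minimum at the reactant end of the path at ωB97M-V/def2-TZVP//B3LYP-D3(BJ)/def2-SVP in the gas phase that comes to 24.5 kcal/mol.

Where does the transition state lie? The transition state comes at 50% of the stretch of the path in which the bonds change. Judged by how far the bond changes have come, the transition state is early. The path has a single stage.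

Where on the path does N5-N6 reach the midpoint of its change? N5-N6 reaches half of its change at 59% of the stretch of the path in which the bonds change.

Look then at N5 and N6 again, the two atoms that the new bond joins. 98% into the stretch of the path in which the bonds change, the electronic energy at B3LYP-D3(BJ)/def2-SVP in the gas phase stands at 11.6 kcal/mol above the minimum at the reactant end of the path; N5-N6 is 1.42 Å long (bond order 1.11). The point at 98% of that stretch is not the path's end: its energy stands 4.2 kcal/mol above the minimum at the product end of the path. The step has a 7.4 kcal/mol reaction energy in electronic energy between the minima at the two ends of the path at B3LYP-D3(BJ)/def2-SVP in the gas phase.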